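`CC(C)[C:1]#[N+:6][O-:9].C[C:4](c1ncco1)=[S:3]`

Bonds to make: C1-S3 and O9-C4, as drawn in `CC(C)[C:1]#[N+:6][O-:9].C[C:4](c1ncco1)=[S:3]>>CC(C)[C:1]1=[N:6][O:9][C@@:4](C)(c2ncco2)[S:3]1`. As drawn, from left to right, this step is a 1,3-dipolar cycloaddition of a nitrile oxide to a thiocarbonyl group. Nothing on the drawing breaks outright.

Reading the left side: one partner is a chain of three atoms, C1, N6 and O9, with an isopropyl group on C1, a formal plus on N6 and a formal minus on O9. C1-N6 is drawn triple there and double in the ring on the right. The other partner carries S3 on C4 through a double bond, and C4 also holds a methyl group and a five-membered ring with one nitrogen and one oxygen in it, attached through the ring carbon between those two heteroatoms. S3-C4 drops to a single bond.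

On the right, C1, N6, O9, C4 and S3 make up a ring of five atoms, with C1 bonded to S3 and O9 bonded to C4. C4 then holds four different groups: methyl, the heteroring, O9 and S3, so the drawing gives it a defined configuration. The isopropyl group, the methyl group and the heteroring stay where they are.

Note to self on conventions: energies are given in electronic energy at B3LYP-D3(BJ)/def2-SVP in the gas phase and a barrier is counted from the complex of the two partners, unless something else is named. Also, the bond orders are of Wiberg's kind, in the IAO basis.

Where does the transition state lie? The transition state is reached at 35% of the stretch of the path in which the bonds change. And how does it rate by the bond changes themselves? Judged by how far the bond changes have come at the transition state, 25% on average (under 40% early, over 60% late), the transition state is early; the per cent of the stretch says where it lies on the way, which is another measure. The two new bonds to watch at that point are C1-S3 and O9-C4: once 35% of the stretch of the path in which the bonds change lies behind, the electronic energy at B3LYP-D3(BJ)/def2-SVP in the gas phase has come to 8.0 kcal/mol above the complex of the two partners; C1-S3 measures 2.36 Å (bond order 0.32), O9-C4 measures 2.43 Å (0.18).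

How high is the climb? The climb comes out as a barrier of 8.0 kcal/mol above the complex of the two partners, in electronic energy at B3LYP-D3(BJ)/def2-SVP in the gas phase. Next to it stands a barrier of 9.9 kcal/mol above the complex of the two partners, in electronic energy at ωB97M-V/def2-TZVP//B3LYP-D3(BJ)/def2-SVP in the gas phase.

Do C1-S3 and O9-C4 change together or one after the other? Along the path C1-S3 changes before O9-C4. Bond by bond, C1-S3 has made half of its change by 48% of the stretch of the path in which the bonds change, and O9-C4 has made half of its change by 67% of that stretch. The path has a single stage.

Then C1-S3 and O9-C4 once more: once 97% of the stretch of the path in which the bonds change lies behind, the electronic energy at B3LYP-D3(BJ)/def2-SVP in the gas phase has come to 20.4 kcal/mol below the complex of the two partners; C1-S3 measures 1.83 Å (bond order 0.98), O9-C4 measures 1.56 Å (0.83). The path goes on beyond the point at 97% of that stretch: the energy there is still 4.9 kcal/mol above the minimum at the product end of the path. The calculation gives a reaction energy of -25.3 kcal/mol between the minima at the two ends of the path, in electronic energy at B3LYP-D3(BJ)/def2-SVP in the gas phase. For steps of this kind the more reliable ωB97M-V/def2-TZVP puts the reaction energy about 10 kcal/mol lower than B3LYP-D3(BJ)/def2-SVP does, which would make it about -35 kcal/mol for this step.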